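Notes for later, one pair. The pentafluorophenyl member: `Fc1c(F)c(F)c([C:5]2=[CH:1][CH2:4][CH2:9]2)c(F)c1F>>Fc1c(F)c(F)c([C:5]([CH:1]=[CH2:4])=[CH2:9])c(F)c1F`. The 4-(dimethylamino)phenyl member: `CN(C)c1ccc([C:5]2=[CH:1][CH2:4][CH2:9]2)cc1>>CN(C)c1ccc([C:5]([CH:1]=[CH2:4])=[CH2:9])cc1`.

Read from left to right, both reactions drawn here are of one class: each is an electrocyclic ring opening of a cyclobutene.

Same in both: a four-membered carbon ring, C5, C1, C4, C9 in that order, closed by the C5-C9 bond and drawn with its double bond between C1 and C5. C1 carries one hydrogen, C4 and C9 are methylene carbons, and C5 carries an aryl group. The bond that breaks is C4-C9, the ring bond opposite the double bond. No bond forms between atoms that were unbonded in the reactant. In the same step, C4-C1 rises to a double bond, C5-C9 rises to a double bond, and C1-C5 drops to a single bond.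

The one thing changed is that aryl group on C5. In the pentafluorophenyl member, all five free positions of the benzene ring carry fluorine. In the 4-(dimethylamino)phenyl member, four of them carry hydrogen, and the position opposite the link to C5 carries the dimethylamino group. So the aryl group sits directly on C5, an end of both C1-C5 and C5-C9, and next to C9, an end of the breaking bond. The fluorines and the dimethylamino group stand further off, out on the aryl ring. Each product is an open-chain diene running C9, C5, C1, C4, with methylene ends at C9 and C4 and the aryl group still on C5.

At 1.0 kcal/mol or less a gap counts as too close to call; every barrier below is computed at B3LYP-D3(BJ)/def2-SVP in the gas phase; a barrier means, for both members, the height above the reactant at its lowest located minimum; the geometries come from B3LYP-D3(BJ)/def2-SVP for both kinds of energy, the harmonic frequencies from the same level; a zero-point-corrected energy holds the electronic energy and the zero-point energy of the harmonic vibrations.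

The pentafluorophenyl member's barrier stands at 36.9 kcal/mol and the 4-(dimethylamino)phenyl member's at 35.5 kcal/mol in electronic energy; between the two lies a gap of 1.4 kcal/mol, the 4-(dimethylamino)phenyl member being the lower.

The barriers in the zero-point-corrected energy are 35.1 kcal/mol for the pentafluorophenyl member and 33.7 kcal/mol for the 4-(dimethylamino)phenyl member; the 4-(dimethylamino)phenyl member's is the lower by 1.4 kcal/mol.

The barriers move by -1.8 kcal/mol for the pentafluorophenyl member and by -1.8 kcal/mol for the 4-(dimethylamino)phenyl member between electronic energy and the zero-point-corrected energy; the gap, the 4-(dimethylamino)phenyl member's barrier less the pentafluorophenyl member's, stays at -1.4 kcal/mol: unchanged to the tenth.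

For the 177 pairs counted in this class, which 120 reactions make up, the same change of the kind of energy moves a barrier by 1.8 kcal/mol in the median and a pair's gap by 0.1 kcal/mol, sizes without sign; eight of ten gaps move by 0.3 kcal/mol or less; 110 of the pairs have a gap that is called in electronic energy: in the zero-point-corrected energy the order is kept in 109 of these, turned round in none and too close to call in 1; this pair is among those counted.

As for a further pair of this class, the estimate of the gap in the zero-point-corrected energy is the gap in electronic energy, to within 0.3 kcal/mol in eight cases of ten; a single barrier is another matter: its median move, 1.8 kcal/mol, is at least twice the gap's, 0.1 kcal/mol; what is counted is what the change of the kind of energy does to a pair's gap, not the error of the harmonic treatment.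

Here the gap moves by 0.0 kcal/mol, which is within the allowance of 0.3 kcal/mol; and the order stands: the lower barrier is the 4-(dimethylamino)phenyl member's in electronic energy and in the zero-point-corrected energy.

How often such an estimate holds was counted on some computed cases of the class; for further cases it may hold less often.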